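What happens to the barrier of this ring closure if the tert-butyl group on the alkyne is replaced by a trimethylsilyl group?

Let us go slowly, and begin with the drawing: `[CH:6]#[N+:7][CH2-:9].C[Si](C)(C)[C:8]#[CH:4]>>C[Si](C)(C)[C:8]1=[CH:4][CH:6]=[N:7][CH2:9]1`. The molecule `[CH:6]#[N+:7][CH2-:9]` supplies C6 and C9, and the alkyne `[CH:4]#[C:8][Si](C)(C)C` supplies C4 and C8. Two bonds form, C6-C4 and C9-C8. The product holds a ring of five atoms. C4 carries a hydrogen. C8 carries the group that varies, the trimethylsilyl group in this drawing, and the tert-butyl member has the alkyne `C#CC(C)(C)C` with its group on the same carbon. The change sits directly on an atom that gains a bond.

Now think about what the structures alone suggested. The forecaster reasoned that the electron-rich molecule would give electrons into the empty orbital of the alkyne. The forecaster expected C9 to attack C8 as a nucleophile. It expected the tert-butyl group to make C8 a poorer partner for C9. The forecaster pictured the methyl groups of that group close to C8 on short carbon-carbon bonds. The trimethylsilyl group should do the opposite on both counts. The forecaster reasoned that silicon would lower the accepting orbital of the alkyne and would steady negative charge on the adjacent carbon. The longer silicon-carbon bonds should hold the methyl groups away from C8. The forecaster concluded that the trimethylsilyl member would have the lower barrier. It guessed the size of the gap as well.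

Here the level is ωB97M-V/def2-TZVP//B3LYP-D3(BJ)/def2-SVP in the gas phase, energies are told in electronic energy and a barrier is measured from the separated molecules, save where something else is named. The blind forecast that the trimethylsilyl member would have the lower barrier holds: the barrier in electronic energy above the separated molecules at ωB97M-V/def2-TZVP//B3LYP-D3(BJ)/def2-SVP in the gas phase for the trimethylsilyl member, 7.2 kcal/mol, is lower than that for the tert-butyl member, 11.4 kcal/mol. As to the size of the gap, the blind forecast of 2.5 kcal/mol for the gap by which the trimethylsilyl member would lie below the other, both barriers taken in electronic energy above the separated molecules at ωB97M-V/def2-TZVP//B3LYP-D3(BJ)/def2-SVP in the gas phase, came out 1.7 kcal/mol too small, which counts as a hit. Between the two members, the barrier in electronic energy above the separated molecules at ωB97M-V/def2-TZVP//B3LYP-D3(BJ)/def2-SVP in the gas phase of the trimethylsilyl member lies 4.2 kcal/mol below that of the tert-butyl member. Beside that, the barrier in electronic energy above the separated molecules at B3LYP-D3(BJ)/def2-SVP in the gas phase for the tert-butyl member, 8.9 kcal/mol, is higher than that for the trimethylsilyl member, 4.3 kcal/mol.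

Now look inside each transition state. For this part, by bond order is meant the Wiberg bond order in the IAO basis, by charge the IAO charge, at B3LYP-D3(BJ)/def2-SVP. The transition state is early in both members. The bond to ask about is C9-C8, at the carbon with the group. The two members are about the same in the C9-C8 distance, the charge on C6 and the charge on C9, all at the transition state. Then comes C6-C4, on the carbon with the hydrogen. C6-C4 at the transition state of the tert-butyl member, 2.39 Å, is longer than that bond at the transition state of the trimethylsilyl member, 2.35 Å. Each member also has its own pair of distances. C6-C4 at the transition state of the tert-butyl member, 2.39 Å, is shorter than C9-C8, 2.57 Å, and C9-C8 at the transition state of the trimethylsilyl member, 2.60 Å, is longer than C6-C4, 2.35 Å. How evenly do the two bonds come on? At the transition state of the tert-butyl member, C6-C4 and C9-C8 are about equally far along, and at the transition state of the trimethylsilyl member, C6-C4 and C9-C8 are about equally far along. At the end of the step, the reaction energy in electronic energy between the separate, relaxed molecules of the two sides at ωB97M-V/def2-TZVP//B3LYP-D3(BJ)/def2-SVP in the gas phase for the trimethylsilyl member, -88.6 kcal/mol, is higher than that for the tert-butyl member, -94.8 kcal/mol.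

Two atoms remain, the carbons of the alkyne. On the carbon with the group, the charge on C8 at the transition state of the trimethylsilyl member, -0.38 e, is more negative than that at the transition state of the tert-butyl member, -0.09 e. On the carbon with the hydrogen, the charge on C4 at the transition state of the trimethylsilyl member, -0.19 e, is more positive than that at the transition state of the tert-butyl member, -0.24 e. Which of these two charges goes with the barrier in this pair?

In this pair the lower barrier in electronic energy above the separated molecules at ωB97M-V/def2-TZVP//B3LYP-D3(BJ)/def2-SVP in the gas phase goes with the less negative charge on C4 at the transition state.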